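Note to self on this one, written so I can rebuild it from the structures alone.

Start at the reactant end, with every bond as drawn on the left: `O=[N+]([O-])c1ccc(/[CH:5]=[CH:6]\[CH2:8][SiH3:7])cc1>>O=[N+]([O-])c1ccc([C@@H:5]([CH:6]=[CH2:8])[SiH3:7])cc1`. On the left, C5 carries the aromatic ring, with the nitro group para to it, and C5 is double-bonded to C6. C6 is singly bonded to C8, a methylene carbon, and C8 holds Si7, which bears three hydrogens. On the right, Si7 sits on C5, which also carries the ring and one hydrogen, and the double bond lies between C6 and C8, now a methylene end. C5 is a stereocentre in the product as drawn, with four different groups on it. Read along the chain, C8, C6 and C5 are three carbons in a row, and Si7 is bonded to one end of that row on the left and to the other end on the right. Si7-C5 forms and Si7-C8 breaks, so one bond forms and one breaks. C6-C5 drops to a single bond. C8-C6 rises to a double bond.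

The step drawn here, read from left to right, is a 1,3-silyl shift of an allylsilane.

Conventions for everything below: energies are given in electronic energy at B3LYP-D3(BJ)/def2-SVP in the gas phase, unless something else is named, and a barrier is counted from the minimum at the reactant end of the path. Also, the charges are IAO charges and the bond orders are of Wiberg's kind, in the IAO basis.

Now walk the path from the reactant end. Watch Si7 and its distances to C5 and C8: at 24% of the stretch of the path in which the bonds change the electronic energy at B3LYP-D3(BJ)/def2-SVP in the gas phase is 36.3 kcal/mol above the minimum at the reactant end of the path, with Si7-C5 at 2.61 Å (bond order 0.07), Si7-C8 at 2.16 Å (0.57).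

Where does the transition state lie? The transition state comes at 46% of the stretch of the path in which the bonds change.

How much of the bond change has happened by then? The two forming and breaking bonds have made 50% of their change in bond order at the transition state, on average: by that measure (under 40% early, over 60% late) it is central; where it lies on the way, in per cent of the stretch, is another measure.

And which of Si7-C8 and Si7-C5 has come further there? At the transition state, Si7-C8 is further along than Si7-C5.

How high does the path go? Computed, the climb to the top comes to a 45.7 kcal/mol barrier in electronic energy above the minimum at the reactant end of the path at B3LYP-D3(BJ)/def2-SVP in the gas phase. Beside it stands a 46.7 kcal/mol barrier in electronic energy above the minimum at the reactant end of the path at ωB97M-V/def2-TZVP//B3LYP-D3(BJ)/def2-SVP in the gas phase.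

Do the two silicon-carbon bonds change together or one after the other? Along the path Si7-C8 changes before Si7-C5. In numbers, Si7-C8 reaches half of its change at 31% of the stretch of the path in which the bonds change, and Si7-C5 reaches half of its change at 62% of that stretch. The path has a single stage.

Past the top, turn to Si7 once more, with C5 on one side and C8 on the other: at 74% of the stretch of the path in which the bonds change the electronic energy at B3LYP-D3(BJ)/def2-SVP in the gas phase is 32.8 kcal/mol above the minimum at the reactant end of the path, with Si7-C5 at 2.10 Å (bond order 0.65), Si7-C8 at 2.70 Å (0.06).

At 74% of that stretch the path is not yet at its end: the energy there lies 28.7 kcal/mol above the minimum at the product end of the path. The calculation gives a 4.1 kcal/mol reaction energy in electronic energy between the minima at the two ends of the path at B3LYP-D3(BJ)/def2-SVP in the gas phase.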